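The reactant side holds one open chain: a methyl group, a carbinol carbon, a second carbinol carbon, an amine-bearing carbon and a primary amide.

`C[CH:3](O)[CH:1](C(N)[C:8](N)=[O:2])[OH:4]>>C[CH:3](O)[C:8](N)(C(N)[CH:1]=[O:4])[OH:2]`

On the product side an aldehyde ends the chain, and the former amide carbon carries a hydroxyl group, its amino group and the hydroxyethyl fragment. C3-C8 and O2-H4 form; C1-C3 and O4-H4 break. The reacting atoms form a ring of six atoms at the transition state.

Reactant end of the path, transition state, product end: in that order, the Wiberg orders (IAO basis, at B3LYP-D3(BJ)/def2-SVP) of the bonds that change: C3-C8 0.00, 0.32, 0.93; O2-H4 0.04, 0.68, 0.79; C1-C3 0.96, 0.28, 0.00; O4-H4 0.82, 0.17, 0.07; C1-O4 0.98, 1.57, 1.88; C8-O2 1.66, 1.19, 0.97.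

O4-H4 is the hydroxyl bond of the carbinol carbon next to the amine-bearing carbon, and C3-C8 joins the methyl-bearing carbinol carbon to the amide carbon; among the bonds that form or break the one furthest along at the transition state is O4-H4, which breaks, at 87% of its change in bond order; the one least far along is C3-C8, which forms, at 34%. A synchronicity of 1 would mean that the bonds that form or break (C3-C8, O2-H4, C1-C3 and O4-H4) have all gone through the same share of their change in bond order at the transition state; it is 0.83, and the bonds that only change their order are not counted in it.

The IAO charges on the named atoms, at B3LYP-D3(BJ)/def2-SVP, in e, again at the reactant end of the path, the transition state and the product end: C3 0.09, -0.09, 0.07; C1 0.09, 0.20, 0.27; O4 -0.55, -0.49, -0.38; H4 0.34, 0.35, 0.34; O2 -0.51, -0.46, -0.56; C8 0.41, 0.38, 0.30.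

C3 is the carbinol carbon that bears the methyl group, the atom that leaves C1 and ends on C8. In the calculation, C3 is more negative at the transition state than at either end of the path: by 0.18 e than at the reactant end, by 0.16 e than at the product end. C1 is the carbinol carbon that turns into the aldehyde carbon, bonded throughout to O4 and to the amine-bearing carbon; among the named atoms C1 has become more positive by 0.11 e on the way to the transition state, more than any other.

Reactant end of the path, transition state, product end: in that order, the sum of the Wiberg orders of the changing bonds that end at one atom: C3 (C3-C8 and C1-C3): 0.96, 0.60, 0.93, the transition state's the lowest of the three; C1 (C1-C3 and C1-O4): 1.94, 1.85, 1.88, all three within 0.10 of each other. Lowest at the transition state, by 0.10 or more against both ends, in 95, neither lowest nor highest by that much in 5, highest in 0: that is how the sum of the orders of an atom's changing bonds stands in every 100 named atoms, in the steps computed for this set as this one was, that have two or more such bonds and are more negative at the transition state than at either end of the path; C3 is among the 95 with the lowest sum at the transition state.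

For the migration of the hydroxyethyl group from C1 to C8, the calculation gives a barrier in electronic energy above the minimum at the reactant end of the path at ωB97M-V/def2-TZVP//B3LYP-D3(BJ)/def2-SVP in the gas phase that comes to 79.2 kcal/mol.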